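As drawn, the enal `[CH2:1]=[CH:7][CH:6]=[O:3]` is a chain of four atoms: the methylene carbon C1, then C7, then the carbonyl carbon C6, then the oxygen O3. Its partner `[CH:8]1=[CH:9]OCCC1` is a six-membered ring that holds one oxygen and one double bond, C9-C8. C9 is the carbon bonded directly to the ring oxygen, and C8 is bonded to a ring methylene group. In the product `[CH:7]1=[CH:6][O:3][C@H:8]2CCCO[C@H:9]2[CH2:1]1` a second six-membered ring shares the C9-C8 edge with the old one. Two bonds form, C1-C9 and O3-C8. C7-C6 rises to a double bond, while C1-C7, C6-O3 and C9-C8 each drop to a single bond. The reacting atoms form a ring of six at the transition state, and the arrangement is endo.

What would one expect from these structures alone? The forecaster reasoned that the ring oxygen pushes electron density toward C8, so that C9 would be the poorer end of the double bond. It reasoned further that C1 would be the most electrophilic site of the enal and that O3 would be a poor electrophile. The pairing drawn here should therefore gain less from charge transfer than the opposite orientation, and the barrier was expected to sit on the high side for such an addition. The forecaster argued that carbon-carbon bonds begin to form at longer separations than carbon-oxygen bonds and that the lone pairs on O3 would engage only in a tight geometry, so C1-C9 should change before O3-C8. The forecaster thought the mismatch would remove any strong pull toward charge separation. The unevenness should then stay moderate, the path should run in one stage, and the transition state should be central.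

Two conventions are needed to follow the computed path: by bond order is meant the Wiberg bond order in the IAO basis, by charge the IAO charge, and energies are given in electronic energy at B3LYP-D3(BJ)/def2-SVP in the gas phase, unless something else is named, and a barrier is counted from the complex of the two partners.

The place to look on the reactant side is the pair of contacts that are to become bonds. In the calculation, 24% into the stretch of the path in which the bonds change, the electronic energy at B3LYP-D3(BJ)/def2-SVP in the gas phase stands at 21.2 kcal/mol above the complex of the two partners; C1-C9 is 2.23 Å long (bond order 0.20), O3-C8 is 2.39 Å long (0.10).

Next comes the question of how high the path goes. The top of the profile corresponds to a barrier in electronic energy above the complex of the two partners at B3LYP-D3(BJ)/def2-SVP in the gas phase that comes to 27.6 kcal/mol. On the same geometries, a second functional yields a barrier in electronic energy above the complex of the two partners at ωB97M-V/def2-TZVP//B3LYP-D3(BJ)/def2-SVP in the gas phase that comes to 32.5 kcal/mol. On the height, the blind forecast of 27.0 kcal/mol for the barrier in electronic energy above the complex of the two partners at B3LYP-D3(BJ)/def2-SVP in the gas phase came out 0.6 kcal/mol too low, which counts as a hit. For its location, the blind forecast that the transition state would be central holds: judged by how far the bond changes have come, the transition state is central.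

Beyond the top, the same two contacts are again what to inspect, now on the product side: 77% into the stretch of the path in which the bonds change, the electronic energy at B3LYP-D3(BJ)/def2-SVP in the gas phase stands at 12.1 kcal/mol above the complex of the two partners; C1-C9 is 1.60 Å long (bond order 0.91), O3-C8 is 1.91 Å long (0.66).

Regarding the profile as a whole, the blind forecast that the path would run in one stage holds: the path runs in one stage. There remains the sequence of the two new bonds, and here the forecast that C1-C9 would change before O3-C8 along the path has the numbers leaning its way: they put C1-C9 ahead, though not by enough on every measure for a firm call.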